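Which bonds have to be made and broken, named by their labelled atoms, in `CC(=O)c1ccc([C:5]([N-:9][N+:8]#[C:1]C)=[O:7])cc1>>CC(=O)c1ccc(-[c:5]2[n:9][n:8][c:1](C)[o:7]2)cc1`?

As drawn, from left to right, this step is a ring closure of an N-acyl nitrile imine to a 1,3,4-oxadiazole.

C1-O7 is the one bond that forms, and it joins the two ends of an open chain. No pair of atoms bonded on the left is parted on the right.

What is the molecule on the left? It is an open chain of five atoms that carries a pair of opposite formal charges: plus on N8 and minus on N9. C1 is triple-bonded to N8, N8 is joined to N9, N9 is joined to the carbonyl carbon C5, and C5 is double-bonded to O7.

What is the molecule on the right? It is a molecule with no formal charges, built around a five-membered ring of two carbons, two nitrogens and one oxygen. In that ring O7 stands between C1 and C5, and N8 and N9 are neighbours.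

What becomes of the bonds along the chain? Written with localised bonds, the ring gives this account. C5-O7 drops to a single bond. N9-C5 rises to a double bond. C1-N8 drops to a double bond.

What sits at the reacting atoms? C1 carries a methyl group. C5 carries a benzene ring, and that ring bears an acetyl group at the position opposite C5. O7 carries no substituent.

Reaction energies are differences between the reactant and the product, each at its lowest located minimum; the energies are electronic, in the gas phase; only the level of the energy changes: the geometries are those of B3LYP-D3(BJ)/def2-SVP. At M06-2X/def2-TZVP this step's reaction energy is -36.8 kcal/mol; at ωB97M-V/def2-TZVP it is -39.9 kcal/mol; the shift is -3.1 kcal/mol. Among the 134 steps counted for this class, shifts run from -3.6 kcal/mol to -3.1 kcal/mol in eight cases of ten, with a median of -3.3 kcal/mol; among those counted, this step lies at the upper end of that span. For a further step in this class, its reaction energy at M06-2X/def2-TZVP less 3.3 kcal/mol stands for the one at ωB97M-V/def2-TZVP, usually to within 0.3 kcal/mol (how far the span above reaches from its median); the margin is on the shift between the two levels alone, not on how accurate either level is. Worked on this step, -36.8 kcal/mol less 3.3 kcal/mol makes -40.1 kcal/mol; the calculation at ωB97M-V/def2-TZVP has -39.9 kcal/mol; the difference, 0.2 kcal/mol, is inside the margin.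

How often such an estimate holds was counted on some computed cases of the class; for further cases it may hold less often.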